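Let us begin at the board with the forecaster's view. The forecaster could see the structures, the bonds that change, the level and the medium, and it could see no number of the calculation. We draw the same thing it had: `C/[N:1]=[N+:7](\C)[N-:6]C.C[Se][CH:5]=[CH2:9]>>C[Se][C@H:5]1[N:6](C)[N:7](C)[N:1](C)[CH2:9]1`.

As drawn, from left to right, this step is a 1,3-dipolar cycloaddition of an azimine to an alkene.

Partner A is `C/[N:1]=[N+:7](\C)[N-:6]C`, which bears N1, N6 and N7, and partner B is `[CH2:9]=[CH:5][Se]C`, which bears C5 and C9. Partner A is a chain of three nitrogens with N7 in the middle, and each nitrogen carries a methyl group. N1 and N7 are joined by a drawn double bond, N7 bears the formal positive charge, and N6 bears the formal negative charge. Partner B has the double bond C9-C5, with the methylseleno group on C5 and a methylene end at C9. Two new bonds form, N1-C9 and N6-C5, so a ring of five atoms closes, made of three nitrogens and two carbons. The double bonds N1-N7 and C9-C5 drop to single bonds.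

Now let us walk through the forecaster's reasoning. The forecaster reasoned that a nitrogen-rich dipole would sit high in energy and would need little distortion to reach the cyclic shape. It expected an easy addition on those terms, even to an alkene that was not strongly activated. The forecaster thought the selenium would act as a soft donor and push charge toward C9. The forecaster expected N1-C9 to be noticeably shorter than N6-C5 at the transition state, with the donor on C5 holding that bond back. The forecaster reasoned that a preorganized dipole and a polarized alkene should bring the saddle point before much bond formation. It pictured both forming bonds as still long, so the geometry should stay closer to the separated reactants than to the ring. The forecaster concluded that the transition state would be early, and it guessed a figure for the barrier and a length for each forming bond.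

We turn to the calculation, and we take the geometry of the saddle point to begin with. The optimised structure has N1-C9 at 2.03 Å at the transition state.

The forecast of 2.15 Å for N1-C9 was 0.12 Å too long, which counts as a hit.

At the other end of the dipole, the same structure has N6-C5 at 2.17 Å.

The forecast of 2.40 Å for N6-C5 was 0.23 Å too long.

For scale, the finished ring carries N1-C9 at 1.46 Å at the product end of the path and N6-C5 at 1.47 Å.

Lengths give us one view of the forming bonds, and bond orders give us another. Bond orders are Wiberg bond orders in the IAO basis and charges are IAO charges, at B3LYP-D3(BJ)/def2-SVP. The two forming bonds stand at N1-C9 with a bond order of 0.46 at the transition state and N6-C5 with a bond order of 0.39. Along the dipole and the alkene we read N1-N7 with a bond order of 1.25, N7-N6 with a bond order of 1.28 and C9-C5 with a bond order of 1.46. How far has each new bond come? N1-C9 has covered 46% of the way to its product bond order, and N6-C5 has covered 39% of the way to its product bond order. The two forming bonds have made 42% of their change in bond order on average, with a synchronicity of 0.92 at the transition state.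

On the look of the saddle point, the blind forecast that the transition state would be early does not hold: the saddle point is central. Along the path the bonds change in one stage.

Next we ask what passes between the two molecules. Partner A has given up 0.05 e of charge at the transition state, and partner B has taken up 0.05 e of charge at the transition state. Turning to the frontier orbitals, the gap from the HOMO of partner A to the LUMO of partner B at B3LYP-D3(BJ)/def2-SVP, 5.5 eV, is larger than the gap from the HOMO of partner B to the LUMO of partner A at B3LYP-D3(BJ)/def2-SVP, 5.1 eV.

Now we need energies, so we fix the convention on the board: the level is ωB97M-V/def2-TZVP//B3LYP-D3(BJ)/def2-SVP in the gas phase and the energies are given in electronic energy, unless something else is named; a barrier is counted from the separated molecules. Reshaping the two molecules has its price, and the electronic distortion energy of partner A at B3LYP-D3(BJ)/def2-SVP in the gas phase, 20.8 kcal/mol, is larger than that of partner B, 12.6 kcal/mol. Opposite that price we write an electronic interaction energy of -20.2 kcal/mol between the two distorted partners at the transition state at B3LYP-D3(BJ)/def2-SVP in the gas phase. For the whole step the calculation gives a reaction energy in electronic energy between the separate, relaxed molecules of the two sides at ωB97M-V/def2-TZVP//B3LYP-D3(BJ)/def2-SVP in the gas phase that comes to -34.6 kcal/mol.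

Two entries remain for the climb itself. The first is a barrier in electronic energy above the separated molecules at B3LYP-D3(BJ)/def2-SVP in the gas phase that comes to 13.1 kcal/mol. The second is a barrier in electronic energy above the separated molecules at ωB97M-V/def2-TZVP//B3LYP-D3(BJ)/def2-SVP in the gas phase that comes to 18.2 kcal/mol.

The blind forecast of 15.5 kcal/mol for the barrier in electronic energy above the separated molecules at ωB97M-V/def2-TZVP//B3LYP-D3(BJ)/def2-SVP in the gas phase was 2.7 kcal/mol too low.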